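Which bonds have to be made and broken in `O=[C:6]=[CH:1]Br.BrC=[C:9]=[O:7]>>O=[C:6]1[C@H:1](Br)/[C:9](=C/Br)[O:7]1`, and how far does the barrier of this step depend on the kind of calculation?

Two bonds have to be made, C1-C9 and C6-O7. Nothing breaks outright. C1-C6 and C9-O7 each drop to a single bond. As drawn, from left to right, this step is a [2+2] cycloaddition of two ketenes to a 4-alkylidene beta-lactone (the diketene type).

Both reactants are the same molecule, bromoketene: a chain of oxygen, carbon and carbon, in which the central carbon carries a double bond to each neighbour and the end carbon carries one hydrogen and one bromine. The labels tell the two molecules apart by the atoms they put to work. In the molecule drawn on the left, C6 is the central carbon and C1 the end carbon, and the oxygen on C6 stays unlabelled. In its partner, C9 is the central carbon and O7 its oxygen, and the end carbon stays unlabelled. So one molecule reacts through its carbon-carbon double bond, C1-C6, and the other through its carbon-oxygen double bond, C9-O7.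

The product has a new ring of four members: C6, C1, C9 and O7. C1 now bears hydrogen, bromine, C6 and C9, and the drawing gives it one defined configuration. C6 keeps its unlabelled oxygen as a carbonyl oxygen and now bears O7, which links it to C9. C9 keeps its double bond to the bromine-bearing carbon, now outside the ring, and the drawing gives that double bond a defined geometry.

Both barriers are electronic energies in the gas phase, counted from the separated molecules, on geometries from B3LYP-D3(BJ)/def2-SVP. This step's barrier is 17.4 kcal/mol at B3LYP/def2-SVP and 12.1 kcal/mol at B3LYP-D3(BJ)/def2-SVP: it moves by -5.3 kcal/mol. Of its class 266 steps are computed alike: for them that move has a median of -6.1 kcal/mol, and eight of ten lie between -7.6 kcal/mol and -4.8 kcal/mol: this step lies inside that span. What to allow for on a next step of this class computed alike: 1.5 kcal/mol around the barrier at B3LYP/def2-SVP with the class's median added, as in eight of ten or more of these steps. Held against this step: the sum, 11.3 kcal/mol, lies 0.8 kcal/mol from the barrier at B3LYP-D3(BJ)/def2-SVP, 12.1 kcal/mol: inside the allowance.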